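Question: in `N#CC[C:4](CC#N)=[C:5]=O.C[C:7]#[CH:2]>>C[C:7]1=[CH:2][C:5](=O)[C:4]1(CC#N)CC#N`, what happens to the bonds among C4, C5, C2 and C7, and what does each of these atoms carry?

As drawn, from left to right, this step is a [2+2] cycloaddition of a ketene with an alkyne to a cyclobutenone.

Two bonds have to be made, C4-C7 and C5-C2, and none has to be broken outright: the two remaining changes are losses of bond order. C4-C5 drops to a single bond. C2-C7, a triple bond in the alkyne, is a double bond in the product.

The ketene partner, `N#CC[C:4](=[C:5]=O)CC#N`, has C4 double-bonded to C5, and C5 is double-bonded in turn to an oxygen atom. C4 also carries two identical cyanomethyl groups, each a methylene unit ending in a cyano group. The bonds of these two groups stand outside the list of bonds that change. The alkyne partner, `[CH:2]#[C:7]C`, is propyne: C2, the terminal alkyne carbon, carries a hydrogen atom, and C7 carries a methyl group.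

The pairing as drawn is set by the labels: C4 of the ketene bonds to the methyl-bearing C7, and C5 bonds to the hydrogen-bearing C2.

The product, `C[C:7]1=[CH:2][C:5](=O)[C:4]1(CC#N)CC#N`, has a new four-membered ring made of C4, C5, C2 and C7. In that ring C5 is a ketone carbon bearing the oxygen atom, C4 carries both cyanomethyl groups and has four carbon neighbours, C2 keeps its hydrogen atom, and C7 keeps its methyl group.

Both barriers are electronic energies in the gas phase, counted from the separated molecules, on geometries from B3LYP-D3(BJ)/def2-SVP. At B3LYP-D3(BJ)/def2-SVP this step's barrier is 16.7 kcal/mol, at B3LYP-D3(BJ)/def2-TZVP 19.2 kcal/mol: a move by +2.5 kcal/mol. Among the 70 steps of its class computed alike the median move is +2.9 kcal/mol; between +2.0 kcal/mol and +3.8 kcal/mol lie eight of ten: this step lies inside that span. A next step of this class computed alike: its barrier at B3LYP-D3(BJ)/def2-SVP plus the class's median, give or take 0.9 kcal/mol, is what to expect at B3LYP-D3(BJ)/def2-TZVP: it held in eight of ten or more of these steps. For this step the sum is 19.6 kcal/mol and the barrier at B3LYP-D3(BJ)/def2-TZVP 19.2 kcal/mol: 0.4 kcal/mol apart, within the allowance; with nothing added the two barriers lie 2.5 kcal/mol apart; this step is one of the 70 steps counted.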